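What has to be made and broken in `CO[C:1]1=[CH:4][C@@H:7]([Si](C)(C)C)[C:3]1=O>>CO[C:1](/[CH:4]=[CH:7]/[Si](C)(C)C)=[C:3]=O`? C3-C7 breaks. C3-C1 rises to a double bond, C4-C7 rises to a double bond, and C1-C4 drops to a single bond. No pair of atoms that stands apart on the left is joined on the right.

Can the rest be read off the drawing? The left side is a four-membered ring of C1, C4, C7 and C3, with the methoxy group on C1, the carbonyl oxygen on C3 and the trimethylsilyl group on C7. On the right that ring is open: C3 stands between C1 and its oxygen with a double bond to each, and C7 ends a chain that runs through C4 back to C1. The step drawn here, read from left to right, is an electrocyclic ring opening of a cyclobutenone to a vinylketene.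

The drawing carries no energy. How high does the saddle point lie, and what does each further level do to that number? A careful reader asks first where the structures came from. The saddle point and the minima on both sides were optimised at B3LYP-D3(BJ)/def2-SVP, and each further level is a single point on those structures. Energies are given in electronic energy at B3LYP-D3(BJ)/def2-SVP in the gas phase, unless something else is named, and a barrier is counted from the reactant at its lowest located minimum.

Begin with the single point that keeps the functional and changes the basis set: in electronic energy in the gas phase, the change from B3LYP-D3(BJ)/def2-SVP to B3LYP-D3(BJ)/def2-TZVP//B3LYP-D3(BJ)/def2-SVP lowers the barrier, counted from the reactant at its lowest located minimum, by 2.4 kcal/mol. What of a second functional? In electronic energy in the gas phase, the change from B3LYP-D3(BJ)/def2-SVP to M06-2X/6-31G(d)//B3LYP-D3(BJ)/def2-SVP raises the barrier, counted from the reactant at its lowest located minimum, by 4.8 kcal/mol. And with another basis set on that same functional? In electronic energy in the gas phase, the change from B3LYP-D3(BJ)/def2-SVP to M06-2X/def2-TZVP//B3LYP-D3(BJ)/def2-SVP raises the barrier, counted from the reactant at its lowest located minimum, by 3.3 kcal/mol. One level remains, and it has to be asked as well: in electronic energy in the gas phase, the change from B3LYP-D3(BJ)/def2-SVP to PBE0-D3(BJ)/def2-SVP//B3LYP-D3(BJ)/def2-SVP raises the barrier, counted from the reactant at its lowest located minimum, by 3.8 kcal/mol.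

A shift is a difference, and a careful reader asks for the values on both ends of it. What are the barriers themselves, level by level? Keeping the structures of the saddle point and of the minima on both sides as B3LYP-D3(BJ)/def2-SVP gave them, the barrier in electronic energy above the reactant at its lowest located minimum in the gas phase is 29.2 kcal/mol at B3LYP-D3(BJ)/def2-SVP, 26.8 kcal/mol at B3LYP-D3(BJ)/def2-TZVP, 34.0 kcal/mol at M06-2X/6-31G(d), 32.5 kcal/mol at M06-2X/def2-TZVP and 33.0 kcal/mol at PBE0-D3(BJ)/def2-SVP.

A barrier leaves one question open: how do the two sides of the step lie against each other? The geometry's own level brings a reaction energy in electronic energy between the separate, relaxed molecules of the two sides at B3LYP-D3(BJ)/def2-SVP in the gas phase that comes to 9.0 kcal/mol. The next single point brings a reaction energy in electronic energy between the separate, relaxed molecules of the two sides at B3LYP-D3(BJ)/def2-TZVP//B3LYP-D3(BJ)/def2-SVP in the gas phase that comes to 5.8 kcal/mol. Then comes a reaction energy in electronic energy between the separate, relaxed molecules of the two sides at M06-2X/6-31G(d)//B3LYP-D3(BJ)/def2-SVP in the gas phase that comes to 11.6 kcal/mol. Next stands a reaction energy in electronic energy between the separate, relaxed molecules of the two sides at M06-2X/def2-TZVP//B3LYP-D3(BJ)/def2-SVP in the gas phase that comes to 8.6 kcal/mol. The remaining level brings a reaction energy in electronic energy between the separate, relaxed molecules of the two sides at PBE0-D3(BJ)/def2-SVP//B3LYP-D3(BJ)/def2-SVP in the gas phase that comes to 14.4 kcal/mol.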